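The same two starting structures, `CC[N-:7]/[N+:1](C)=[N:9]/C` and `N#CC[C:4]#[CH:2]`, can join in two ways, and the paths differ in which end of the nitrogen chain meets which alkyne carbon. The chain has three nitrogens: N7 carries an ethyl group and a formal negative charge, the central N1 carries a methyl group and a formal positive charge, and N9 carries a methyl group and is drawn double-bonded to N1. The alkyne has a cyanomethyl group on C4, and C2 is its terminal carbon, bearing a hydrogen.

On path 2, drawn as `CC[N-:7]/[N+:1](C)=[N:9]/C.N#CC[C:4]#[CH:2]>>CC[N:7]1[N:1](C)[N:9](C)[C:4](CC#N)=[CH:2]1`, N9-C4 and N7-C2 are the two new bonds. The product `CC[N:7]1[CH:2]=[C:4](CC#N)[N:9](C)[N:1]1C` has the cyanomethyl group on the ring carbon bonded to the methyl-bearing N9. On path 1, drawn as `CC[N-:7]/[N+:1](C)=[N:9]/C.N#CC[C:4]#[CH:2]>>CC[N:7]1[N:1](C)[N:9](C)[CH:2]=[C:4]1CC#N`, N9-C2 and N7-C4 are the two new bonds. The product `CC[N:7]1[C:4](CC#N)=[CH:2][N:9](C)[N:1]1C` has that group on the ring carbon bonded to the ethyl-bearing N7. Either way, a ring of five atoms closes from N7, N1, N9 and both alkyne carbons, the formal charges are gone, C2-C4 goes from a triple to a double bond, and N9-N1 drops to a single bond.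

Where atoms and bonds are described below, charges are IAO charges and bond orders are Wiberg bond orders in the IAO basis, at B3LYP-D3(BJ)/def2-SVP. Three questions are open. How far have the new bonds come at each transition state? How high is each barrier? How do the charges at the two transition states compare?

Path 2 comes to a transition state in which the reacting atoms form a ring of five atoms, and the optimised structure shows 2.18 Å for N9-C4 and 2.11 Å for N7-C2 at the transition state of path 2. Turning to the other path, N7-C4 at the transition state of path 1, 2.17 Å, is longer than N9-C2, 2.10 Å. As for the progress of the two new bonds on this path, N9-C2 and N7-C4 are about equally far along at the transition state of path 1. And where do these structures stand between the starting molecules and the ring? The transition state is early in both paths.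

Now the heights. Energies are given in electronic energy at ωB97M-V/def2-TZVP//B3LYP-D3(BJ)/def2-SVP in the gas phase and a barrier is counted from the separated molecules, unless something else is named. Setting the two paths side by side, the barrier in electronic energy above the separated molecules at ωB97M-V/def2-TZVP//B3LYP-D3(BJ)/def2-SVP in the gas phase on path 2, 15.8 kcal/mol, and that on path 1, 15.2 kcal/mol, are about the same. Put as a gap, the barrier in electronic energy above the separated molecules at ωB97M-V/def2-TZVP//B3LYP-D3(BJ)/def2-SVP in the gas phase of path 1 and that of path 2 lie 0.6 kcal/mol apart, which counts as about the same. For the verdict between them, path 1 and path 2 lie too close to name a winner. Beyond the transition states lie the two isomeric rings, and for these the reaction energy in electronic energy between the separate, relaxed molecules of the two sides at ωB97M-V/def2-TZVP//B3LYP-D3(BJ)/def2-SVP in the gas phase on path 2, -56.6 kcal/mol, and that on path 1, -56.6 kcal/mol, are about the same.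

The charges come next, starting at the two nitrogen ends of the chain. At the methyl-bearing end, the charge on N9 at the transition state of path 1, -0.23 e, is more positive than that at the transition state of path 2, -0.26 e. At the ethyl-bearing end, the charge on N7 at the transition state of path 2, -0.24 e, and that at the transition state of path 1, -0.25 e, are about the same. The alkyne carbons can be read path by path. Path 2 has C4 with a charge of -0.05 e at the transition state of path 2 and C2 with a charge of -0.21 e. Path 1 has C2 with a charge of -0.20 e at the transition state of path 1 and C4 with a charge of -0.06 e.

A second pair of barriers remains to be read, from the method that supplied the geometries: the barrier in electronic energy above the separated molecules at B3LYP-D3(BJ)/def2-SVP in the gas phase on path 2, 11.2 kcal/mol, and that on path 1, 10.7 kcal/mol, are about the same.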